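Notes on a vinyl azide meeting a boron-substituted alkyne, groups first. In `C=C[N:3]=[N+:2]=[N-:4]` the vinyl group sits on N3, the azide nitrogen bonded to carbon. N2 is the middle nitrogen, drawn with the formal plus charge, and N4 is the terminal nitrogen, drawn with the formal minus charge and bonded to nothing else. In `COB(OC)[C:9]#[CH:1]` the alkyne carbon C9 carries the dimethoxyboryl group, a boron atom with two methoxy groups on it. C1, the other alkyne carbon, carries one hydrogen. So neither reactant has two like ends: the azide has a substituted end and a bare end, and the alkyne has a boron end and a hydrogen end.

The whole step as drawn: `C=C[N:3]=[N+:2]=[N-:4].COB(OC)[C:9]#[CH:1]>>C=C[n:3]1[n:2][n:4][c:9](B(OC)OC)[cH:1]1`.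

Now read the labels across the arrow. N3 is bonded to C1 in the product and N4 is bonded to C9. The carbon with the hydrogen therefore stands next to the nitrogen with the vinyl group, and the carbon with the boron stands next to the bare nitrogen. N2 stays bonded to both N3 and N4, so the three nitrogens form an unbroken row in the product. The product ring has five atoms, three nitrogens and two carbons, and it is a triazole. Nothing leaves: every atom of both reactants is present in `C=C[n:3]1[cH:1][c:9](B(OC)OC)[n:4][n:2]1`. The vinyl group is still drawn with its double bond, and the boron atom keeps both methoxy groups. N3-C1 and N4-C9 form in the same step, and at its saddle point the reacting atoms form a ring of five atoms.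

No structure was relaxed in a solvent: each number there rests on single points at the gas-phase geometries and is set against the gas phase; energies are electronic, at B3LYP-D3(BJ)/def2-SVP, the barrier counted from the complex of the two partners; 0.5 kcal/mol or less counts as about the same.

For this step the calculation gives a barrier of 18.3 kcal/mol in the gas phase.

The conductor-like model lowers the barrier by 0.4 kcal/mol in acetonitrile and lowers it by 0.1 kcal/mol in toluene: both count as about the same as in the gas phase.

Back to the drawing for a moment: the boron atom is bonded to C9 in both `C#CB(OC)OC` and `C=Cn1cc(B(OC)OC)nn1`.

SMD lowers the barrier by 1.1 kcal/mol in acetonitrile and lowers it by 1.0 kcal/mol in toluene.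

N3 keeps its vinyl group on both sides of the arrow.

Between the conductor-like model and SMD the barrier differs most for toluene: by 0.9 kcal/mol, SMD's being the lower.

Charges are IAO charges.

The labelled atoms are the three azide nitrogens N3, N2 and N4 and the two alkyne carbons C1 and C9: at them N3-C1 and N4-C9 form, and N3-N2, N2-N4 and C1-C9 go down in bond order.

At the transition state the labelled atoms bear 0.29 e less charge, signs aside, than at the reactant end of the path.

Take 100 steps computed alike whose labelled atoms bear over 0.10 e less charge, signs aside, at the transition state: acetonitrile in the conductor-like model lowers the barrier in 31 of them, leaves it about the same in 35 and raises it in 34; this step is among the 35 with about the same barrier; in SMD acetonitrile lowers this step's barrier.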